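A methyl group on the imine nitrogen, a trifluoromethyl group on the neighbouring carbon and a para-nitrophenyl group on oxygen are what the drawing of this step places around its reacting atoms: `C/[N:5]=[C:8](\C(F)(F)F)[O:7][c:6]1ccc([N+](=O)[O-])cc1>>C[N:5]([C:8](C(F)(F)F)=[O:7])[c:6]1ccc([N+](=O)[O-])cc1`. The step drawn here, read from left to right, is a Chapman rearrangement.

In the reactant, N5 carries the methyl group and a double bond to C8, and it bears no hydrogen. C8 holds three partners: N5, O7 and the carbon of the trifluoromethyl group. O7 is a bridge of two single bonds between C8 and C6, which makes the reactant an imidate. C6 belongs to a benzene ring, has two ring carbons as neighbours, and stands para to the ring carbon that bears the nitro group. That nitro group is drawn with a formal positive charge on its nitrogen and a formal negative charge on one oxygen, and neither molecule has a net charge. Between the two ends of the step, C6-O7 breaks and C6-N5 forms, so C6 passes from O7 to N5. O7-C8 rises to a double bond, and C8-N5 drops to a single bond. The product is an amide, its nitrogen N5 bound to three carbons. C8 in the product is a carbonyl carbon between the trifluoromethyl group and N5, and O7 is terminal, bound to C8 alone.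

One level serves throughout, B3LYP-D3(BJ)/def2-SVP, and the energies are electronic; each barrier stands above the reactant at its lowest located minimum; nothing was optimised in a solvent model: the gas-phase geometries are kept, and the energy in such a model is computed on them as they are. The barrier of this step is 40.5 kcal/mol in the gas phase, 38.4 kcal/mol in a conductor-like polarizable continuum model of toluene: the change of medium shifts the barrier by -2.1 kcal/mol. Across the 151 steps counted in this class, this change of medium moves the barrier by -1.1 kcal/mol in the median; -1.9 kcal/mol to -0.6 kcal/mol covers eight of ten steps; this step belongs to those counted and lies below that span. Turning to a further step of this class, the estimate of the barrier in the conductor-like model of toluene is the value in the gas phase less 1.1 kcal/mol, in most cases within 0.8 kcal/mol, the farthest that the span runs from its median; the margin tells how well the one medium's barrier can stand in for the other's, nothing on the continuum model's accuracy; more than half of the median shift is margin here (0.8 kcal/mol of 1.1 kcal/mol): the direction carries to a further step, the size much less so. This step's barrier by the rule is 40.5 kcal/mol less 1.1 kcal/mol, which is 39.4 kcal/mol; computed in the conductor-like model of toluene, the barrier is 38.4 kcal/mol, a distance of 1.0 kcal/mol, outside the margin; had nothing been taken off, 2.1 kcal/mol would lie between the two.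

How often such an estimate holds was counted on some computed cases of the class; for further cases it may hold less often.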